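Let us put the reactant on the board, `C[C:2](=O)[CH2:4][C@:1]1(O)N[O:7]1`, and read what sits where. C1 belongs to a three-membered ring with a nitrogen and O7, and it also carries a hydroxyl group. Outside that ring C1 is joined to the methylene carbon C4, and C4 is joined to C2, the carbonyl carbon of an acetyl group, which bears a methyl group as well.

Now the product, `C[C:2](=O)[O:7]N[C:1](O)=[CH2:4]`. The acetyl carbon has changed partners. C2-O7 forms, C4-C2 breaks, and C1-O7 breaks, so the small ring of the reactant is opened and O7 stays on the nitrogen. C4 keeps only C1 as a carbon neighbour, and C1-C4 rises to a double bond. We end with a terminal methylene group on a carbon that still holds the hydroxyl group and the nitrogen, and with an acetyl group bound through O7.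

The atoms that take part are C1, C4, C2 and O7. At the saddle point these reacting atoms form a ring of four atoms.

What does such a passage cost, and where does the product lie against the reactant? How do the answers differ when we keep the geometries and change only the level? We fix our convention before any value goes on the board: unless something else is named, an energy here is an electronic energy at B3LYP-D3(BJ)/def2-SVP in the gas phase, and a barrier is counted from the minimum at the reactant end of the path.

For the acetyl shift we then write a barrier of 43.9 kcal/mol in electronic energy above the minimum at the reactant end of the path at B3LYP-D3(BJ)/def2-SVP in the gas phase. Next to it belongs a reaction energy of -11.7 kcal/mol in electronic energy between the minima at the two ends of the path at B3LYP-D3(BJ)/def2-SVP in the gas phase.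

We begin the other levels with the one that keeps the same basis set. The single points there give a barrier of 45.0 kcal/mol in electronic energy above the minimum at the reactant end of the path at B3LYP/def2-SVP//B3LYP-D3(BJ)/def2-SVP in the gas phase. As for the difference, set against B3LYP-D3(BJ)/def2-SVP, B3LYP/def2-SVP//B3LYP-D3(BJ)/def2-SVP raises the barrier, counted from the minimum at the reactant end of the path, by 1.1 kcal/mol, both in electronic energy in the gas phase. The two ends of the path are separated by a reaction energy of -12.6 kcal/mol in electronic energy between the minima at the two ends of the path at B3LYP/def2-SVP//B3LYP-D3(BJ)/def2-SVP in the gas phase.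

Now we turn to the two levels with the other basis set. We obtain a barrier of 50.7 kcal/mol in electronic energy above the minimum at the reactant end of the path at M06-2X/def2-TZVP//B3LYP-D3(BJ)/def2-SVP in the gas phase, and with it a reaction energy of -8.3 kcal/mol in electronic energy between the minima at the two ends of the path at M06-2X/def2-TZVP//B3LYP-D3(BJ)/def2-SVP in the gas phase. Set against B3LYP-D3(BJ)/def2-SVP, M06-2X/def2-TZVP//B3LYP-D3(BJ)/def2-SVP raises the barrier, counted from the minimum at the reactant end of the path, by 6.8 kcal/mol, both in electronic energy in the gas phase.

For the remaining level the board gets a barrier of 48.0 kcal/mol in electronic energy above the minimum at the reactant end of the path at ωB97M-V/def2-TZVP//B3LYP-D3(BJ)/def2-SVP in the gas phase, alongside a reaction energy of -7.9 kcal/mol in electronic energy between the minima at the two ends of the path at ωB97M-V/def2-TZVP//B3LYP-D3(BJ)/def2-SVP in the gas phase. Set against B3LYP-D3(BJ)/def2-SVP, ωB97M-V/def2-TZVP//B3LYP-D3(BJ)/def2-SVP raises the barrier, counted from the minimum at the reactant end of the path, by 4.1 kcal/mol, both in electronic energy in the gas phase.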